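How high is the barrier when this alkyne meets boron trichloride, and what margin do I keep on a further step of the same class?

Let us begin with what sits at the reacting atoms in the reaction as drawn, `CC(C)(c1ccccc1F)[C:9]#[CH:4].Cl[B:2](Cl)[Cl:7]>>CC(C)(c1ccccc1F)/[C:9](=[CH:4]/[B:2](Cl)Cl)[Cl:7]`.

The step drawn here, read from left to right, is a haloboration of an alkyne, boron and the halogen adding to one side over four centres.

The alkyne, `[CH:4]#[C:9]C(C)(C)c1ccccc1F`, is a terminal one, and its triple bond joins C4 and C9. C4 carries a single hydrogen. C9 carries a saturated carbon, which in turn bears two methyl groups and a benzene ring. That ring has a fluorine on the ring carbon next to the point of attachment. The boron compound, `Cl[B:2](Cl)[Cl:7]`, is boron trichloride: B2 carries three chlorines, and the one labelled Cl7 is the chlorine that reacts. Neither molecule has a formal charge.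

Two bonds form and one breaks. C4-B2 forms between the hydrogen-bearing alkyne carbon and the boron. C9-Cl7 forms between the other alkyne carbon and the labelled chlorine, and B2-Cl7 breaks.

In the product, `CC(C)(/[C:9]([Cl:7])=[CH:4]/[B:2](Cl)Cl)c1ccccc1F`, C4-C9 is drawn as a double bond. C4 now bears a boron with two chlorines beside its hydrogen, and C9 bears Cl7 beside the saturated carbon. B2 and Cl7 stand on the same side of that double bond.

In this class two molecules meet at the saddle point; its barriers here are measured from the separated molecules, at B3LYP-D3(BJ)/def2-SVP, on that level's own geometries and harmonic frequencies, each gas ideal at 1 atm, 298.15 K.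

A free energy of activation holds more than the electronic barrier: the changes in zero-point energy and thermal enthalpy, and the entropy change times minus the temperature.

The electronic barrier of this step, 6.6 kcal/mol, becomes 18.9 kcal/mol in free energy: the correction amounts to +12.3 kcal/mol.

Two molecules become one unit at the saddle point, so free motion turns into vibration: the entropy term alone comes to +12.1 kcal/mol.

Over 59 counted steps of the class: a median correction of +12.3 kcal/mol, +10.4 kcal/mol to +13.9 kcal/mol for four in five; this step's correction lies inside that range.

The rule to carry over: electronic barrier plus 12.3 kcal/mol gives the barrier in free energy, within 1.9 kcal/mol for at least four in five counted steps.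

For this step the sum is 18.9 kcal/mol, the computed barrier 18.9 kcal/mol: a gap of 0.0 kcal/mol, inside the margin.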